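`C[C:4]1=[C:1](CC#N)[C@H:8]2CC[C@@H:9]1[C:7]2=[O:2]`

In the ketone on the left, a methyl group sits on C4 and a cyanomethyl group on C1, the two carbons of the ring double bond, and these stand next to the ring-junction carbons C9 and C8, each of which bears one hydrogen: `C[C:4]1=[C:1](CC#N)[C@H:8]2CC[C@@H:9]1[C:7]2=[O:2]>>C[C:4]1=[CH:9]CC[CH:8]=[C:1]1CC#N.[C-:7]#[O+:2]`.

As drawn, from left to right, this step is a cheletropic loss of carbon monoxide from a cyclic ketone to a diene.

The reactant is a bridged bicyclic ketone. Three bridges span its two ring-junction carbons: the carbonyl carbon alone, a pair of methylene groups, and the two alkene carbons. On the right stand two molecules. One is a cyclohexadiene, a six-membered carbocycle with two ring double bonds joined by one single bond; the other is carbon monoxide. Two bonds break, C8-C7 and C9-C7, and C7 ends bonded to O2 alone. No pair of atoms unbonded in the reactant is joined in the products. C8-C1 rises to a double bond, and C4-C9 rises to a double bond, while C1-C4 drops to a single bond. C7-O2, drawn double in the ketone, is drawn triple in carbon monoxide, with a formal negative charge on C7 and a formal positive charge on O2. C8 and C9 are the two ends of the diene unit, and C1 and C4, its inner carbons, are the substituted ones.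

Both reaction energies are taken between the separate, relaxed molecules of the two sides, the reactant side's energy being taken off the product side's; energies, geometries and harmonic frequencies alike come from B3LYP-D3(BJ)/def2-SVP, gas phase; in this class one molecule becomes two; 298.15 K, every species an ideal gas at 1 atm. A correction of -14.3 kcal/mol leads from this step's reaction energy of 12.2 kcal/mol in electronic energy to -2.1 kcal/mol in free energy. One molecule ends as two, so vibration has turned into free motion: the entropy term alone comes to -11.7 kcal/mol; beside the entropy term stands -2.6 kcal/mol of zero-point energy and thermal enthalpy. Leaving the class aside and counting all 8,144 computed steps in which one molecule becomes two, none larger than 24 non-hydrogen atoms, -15.1 kcal/mol is the median correction, and from -17.1 kcal/mol to -13.3 kcal/mol lie four in five; where no class is known, take 15.1 kcal/mol off the electronic reaction energy and keep a margin of 2.0 kcal/mol. The margin is too narrow for some kinds of splitting, though, which take off about 18 kcal/mol. Counting this class alone, 454 steps give a median correction of -14.8 kcal/mol, four in five between -15.3 kcal/mol and -14.1 kcal/mol; this step's own correction lies inside that range. On a further step of the class the estimate of the reaction energy in free energy is its electronic reaction energy less 14.8 kcal/mol, give or take 0.7 kcal/mol, that range's farthest reach from its median; the two margins come from how far the corrections scatter; the error of the level itself is in neither. On this step the coarser rule gives -2.9 kcal/mol against -2.1 kcal/mol computed: 0.8 kcal/mol apart, inside the coarser rule's margin of 2.0 kcal/mol. With the class's median instead, 12.2 kcal/mol less 14.8 kcal/mol makes -2.6 kcal/mol, 0.5 kcal/mol away from the computed -2.1 kcal/mol, inside the class's margin of 0.7 kcal/mol; on this step the class's rule is the closer of the two.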